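Here is the step, `C=C[C:3]#[N+:1][O-:2].O=C1C=C(Cl)C(=O)[CH:4]=[CH:6]1>>C=C[C:3]1=[N:1][O:2][C@H:6]2C(=O)C=C(Cl)C(=O)[C@@H:4]12`: how high is its barrier, and how far does that number differ from one surrounding to another?

Begin with the ring of atoms in which the bonds change: at the transition state the reacting atoms C3, N1, O2, C6 and C4 form a ring of five atoms. Three of them come from the nitrile oxide and two from the quinone. In the nitrile oxide, C3 is triple-bonded to N1, N1 bears a formal positive charge, and O2, singly bonded to N1, bears a formal negative charge. A vinyl group stands on C3.

The quinone is a six-membered ring with two carbonyl groups and one chlorine. Its ring holds two carbon-carbon double bonds, one with the chlorine on it and one with a hydrogen on each carbon. Which of them reacts? The product answers that: the chlorine-bearing double bond stands as it was, and the hydrogen-bearing one, C4-C6, drops to a single bond.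

Which end of the nitrile oxide goes to which carbon? C4 is the ring carbon next to the carbonyl group that neighbours the chlorine-bearing carbon, and C6 is the ring carbon next to the other carbonyl group. In the product C3 is joined to C4 and O2 to C6, so C3-C4 forms and O2-C6 forms. C3-N1 drops to a double bond, and the vinyl group stays on C3. N1-O2 is drawn as a single bond on both sides, and neither N1 nor O2 carries a formal charge in the product. C4 and C6 each keep their hydrogen, and the new ring shares both of these carbons with the old one.

Energies are electronic, at B3LYP-D3(BJ)/def2-SVP; the barrier is counted from the complex of the two partners; each number in a solvent rests on single points at the gas-phase geometries and is set against the gas phase; 0.5 kcal/mol or less counts as about the same. For the step drawn above, the calculation gives a barrier of 14.6 kcal/mol in the gas phase. With the conductor-like model, acetonitrile lowers the barrier by 0.3 kcal/mol; toluene lowers it by 0.2 kcal/mol: both count as about the same as in the gas phase. With SMD, acetonitrile lowers the barrier by 0.1 kcal/mol; toluene raises it by 0.4 kcal/mol: both count as about the same as in the gas phase. Between the conductor-like model and SMD the barrier differs most for toluene: by 0.6 kcal/mol, SMD's being the higher. Charges are IAO charges. The labelled atoms are C3, N1 and O2 of the nitrile oxide and the ring carbons C4 and C6 of the quinone; at them C3-C4 and O2-C6 form, C3-N1 drops to a double bond and C4-C6 drops to a single bond. Signs aside, the labelled atoms bear about as much charge at the transition state as at the reactant end of the path. In every 100 steps computed alike whose labelled atoms bear about as much charge, signs aside, at the transition state, acetonitrile in the conductor-like model lowers the barrier in 47, raises it in 18 and leaves it about the same in 35: this step belongs to the 35 with about the same barrier; in SMD acetonitrile leaves this step's barrier about the same.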